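Bonds to make and break in `N/[CH:9]=[CH:3]/[C:1](O)=[CH2:5]>>N[CH:9]1[CH2:5][C:1](O)=[CH:3]1`: C9-C5 forms, while C1-C5 and C3-C9 each drop to a single bond and C1-C3 rises to a double bond.

The class of this step gathers steps that start from one molecule, drawn from a public data set and recomputed alike, in each of which, as here, a carbon-carbon bond forms, a carbon-carbon single bond becomes a double bond and two carbon-carbon double bonds become single bonds. Membership goes by the changing bonds and by which of them share an atom, not by what else the molecule bears; the largest member has 10 non-hydrogen atoms.

The reactant `[CH2:5]=[C:1](O)/[CH:3]=[CH:9]/N` is an open four-carbon diene, with C5 as a terminal methylene and C9 at the other end of the chain. C1 bears a hydroxyl group and no hydrogen, C3 bears one hydrogen, and C9 bears one hydrogen and an amino group. The hydroxyl oxygen stands on an inner carbon of the chain and the amino nitrogen on an end carbon, and it is the two ends, C5 and C9, that meet. At the saddle point the reacting atoms form a ring of four atoms: C1, C3, C9 and C5. The product `N[CH:9]1[CH:3]=[C:1](O)[CH2:5]1` is a cyclobutene, and what is new in it is the four-membered carbon ring closed by C9-C5. C9 is now a ring carbon bearing the amino group and one hydrogen, C5 is a ring methylene, and the ring double bond carries the hydroxyl group at C1 and one hydrogen at C3.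

Electronic energies in the gas phase, barriers from the minimum at the reactant end of the path; both levels on geometries from B3LYP-D3(BJ)/def2-SVP. From B3LYP/def2-SVP to B3LYP-D3(BJ)/def2-SVP this step's barrier goes from 35.6 kcal/mol to 35.1 kcal/mol: by -0.5 kcal/mol. Among the 388 steps of its class computed alike the median move is -0.5 kcal/mol; between -1.2 kcal/mol and +0.1 kcal/mol lie eight of ten: this step lies inside that span. The class's median move is small, -0.5 kcal/mol, so it is the allowance that counts; take the barrier at B3LYP/def2-SVP of a next step computed alike and add the median of its class; the barrier at B3LYP-D3(BJ)/def2-SVP should lie within 0.7 kcal/mol of that: eight of ten or more of the counted steps lay inside. With nothing added this step's barriers at B3LYP/def2-SVP and at B3LYP-D3(BJ)/def2-SVP lie 0.5 kcal/mol apart; once the median is added the distance is 0.0 kcal/mol (the sum: 35.1 kcal/mol): within the allowance. This step belongs to the 388 steps counted.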